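In `Fc1cc(F)cc([C:3]([CH:7]=[C:1]=[O:2])=[O:5])c1`, the carbonyl carbon C3 carries a phenyl ring with two fluorine atoms, each meta to the point of attachment, and its oxygen O5 is one of the reacting atoms; next to C3 stands C7, which bears a hydrogen and is joined to the ketene carbon C1, itself doubly bonded to O2. In `C[C:6]#[CH:4]`, C6 bears a methyl group, C4 bears a hydrogen, and a triple bond joins the two. Drawn as a whole, the step is `Fc1cc(F)cc([C:3]([CH:7]=[C:1]=[O:2])=[O:5])c1.C[C:6]#[CH:4]>>C[c:6]1[c:1](=[O:2])[cH:7][c:3](-c2cc(F)cc(F)c2)[o:5][cH:4]1`. As drawn, from left to right, this step is a [4+2] cycloaddition of an alpha-oxoketene with an alkyne to a 4H-pyran-4-one.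

Two bonds form in this step, and each joins one molecule to the other. The ketone oxygen O5 bonds to C4, the alkyne carbon that bears the hydrogen, and the ketene carbon C1 bonds to C6, the alkyne carbon that bears the methyl group. The two ends of the four-atom chain O5, C3, C7, C1 are thus tied to the two alkyne carbons. Along that chain, O5-C3 drops to a single bond, C3-C7 rises to a double bond, and C7-C1 drops to a single bond. In the alkyne partner, the triple bond C4-C6 drops to a double bond. No bond is drawn as broken, and every atom of both reactants is found in the product. The product `C[c:6]1[cH:4][o:5][c:3](-c2cc(F)cc(F)c2)[cH:7][c:1]1=[O:2]` holds one new six-membered ring made up of C1, C7, C3, O5, C4 and C6, with O5 as its ring oxygen; C1 bears the carbonyl oxygen O2, C3 the fluorinated phenyl ring, C6 the methyl group, and C7 and C4 a hydrogen each.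

Geometries from B3LYP-D3(BJ)/def2-SVP; on them electronic energies in the gas phase, barriers from the separated molecules. This step's barrier reads 21.9 kcal/mol at B3LYP/def2-SVP and 16.1 kcal/mol at B3LYP-D3(BJ)/def2-SVP, a move by -5.8 kcal/mol. The 47 steps of its class computed alike show -5.9 kcal/mol in the median for that change, eight of ten between -7.9 kcal/mol and -5.5 kcal/mol: this step lies inside that span. Add the class's median to a barrier at B3LYP/def2-SVP: in eight of ten or more of these steps the sum lay within 2.0 kcal/mol of the barrier at B3LYP-D3(BJ)/def2-SVP; on a next step of the class allow for as much. For this step the sum is 16.0 kcal/mol and the barrier at B3LYP-D3(BJ)/def2-SVP 16.1 kcal/mol: 0.1 kcal/mol apart, within the allowance. On the same geometries the more reliable ωB97M-V/def2-TZVP gives this step a barrier of 24.3 kcal/mol.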